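`C1C[N+:5]([O-:9])=[CH:6]C1.c1cc(C[C:2]#[CH:7])co1`

We begin with the ring of reacting atoms at the saddle point, five atoms in all, C6, N5, O9, C7 and C2, in the step `C1C[N+:5]([O-:9])=[CH:6]C1.c1cc(C[C:2]#[CH:7])co1>>c1cc(C[C:2]2=[CH:7][O:9][N:5]3CCC[C@@H:6]32)co1`. Let us read the two partners on the board. In `[O-:9][N+:5]1=[CH:6]CCC1`, N5 carries the positive charge, O9 carries the negative one, and N5 is double-bonded to C6. In `[CH:7]#[C:2]Cc1ccoc1`, C2 and C7 share a triple bond; C7 carries a hydrogen, and C2 carries a methylene group that leads to the furan ring. Two new bonds close the ring of `[CH:7]1=[C:2](Cc2ccoc2)[C@H:6]2CCC[N:5]2[O:9]1`: C6-C2 forms and O9-C7 forms. C6-N5 drops to a single bond, and C2-C7 is drawn double in the product.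

As drawn, from left to right, this step is a 1,3-dipolar cycloaddition of a nitrone to an alkyne.

We optimise the saddle point and the minima on both sides at B3LYP-D3(BJ)/def2-SVP, and each further level is a single point on those structures. How high is the barrier at each level? What is the reaction energy at each? And how much does the barrier differ from the one at the level of the structures?

Unless the sentence names something else, read every energy as electronic energy at B3LYP-D3(BJ)/def2-SVP in the gas phase and every barrier as measured from the separated molecules. The calculation gives a 7.6 kcal/mol barrier at B3LYP-D3(BJ)/def2-SVP in the gas phase, in electronic energy, above the separated molecules. Beside it, for the whole step, we write a reaction energy of -49.7 kcal/mol at B3LYP-D3(BJ)/def2-SVP in the gas phase, in electronic energy, between the separate, relaxed molecules of the two sides.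

Now we keep the basis set and change the functional. On those geometries the calculation comes out with a 6.5 kcal/mol barrier at PBE0-D3(BJ)/def2-SVP//B3LYP-D3(BJ)/def2-SVP in the gas phase, in electronic energy, above the separated molecules. For the whole step we write a reaction energy of -56.6 kcal/mol at PBE0-D3(BJ)/def2-SVP//B3LYP-D3(BJ)/def2-SVP in the gas phase, in electronic energy, between the separate, relaxed molecules of the two sides. From B3LYP-D3(BJ)/def2-SVP to PBE0-D3(BJ)/def2-SVP//B3LYP-D3(BJ)/def2-SVP the barrier, counted from the separated molecules, falls by 1.1 kcal/mol; both barriers are in electronic energy in the gas phase.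

Next we change both functional and basis set. Our board now carries a 12.7 kcal/mol barrier at ωB97M-V/def2-TZVP//B3LYP-D3(BJ)/def2-SVP in the gas phase, in electronic energy, above the separated molecules. The whole step comes with a reaction energy of -49.8 kcal/mol at ωB97M-V/def2-TZVP//B3LYP-D3(BJ)/def2-SVP in the gas phase, in electronic energy, between the separate, relaxed molecules of the two sides. From B3LYP-D3(BJ)/def2-SVP to ωB97M-V/def2-TZVP//B3LYP-D3(BJ)/def2-SVP the barrier, counted from the separated molecules, rises by 5.1 kcal/mol; both barriers are in electronic energy in the gas phase.

We hold that basis set and change the functional again. We note a 14.7 kcal/mol barrier at ωB97X-D/def2-TZVP//B3LYP-D3(BJ)/def2-SVP in the gas phase, in electronic energy, above the separated molecules. Under it goes a reaction energy of -47.4 kcal/mol at ωB97X-D/def2-TZVP//B3LYP-D3(BJ)/def2-SVP in the gas phase, in electronic energy, between the separate, relaxed molecules of the two sides. From B3LYP-D3(BJ)/def2-SVP to ωB97X-D/def2-TZVP//B3LYP-D3(BJ)/def2-SVP the barrier, counted from the separated molecules, rises by 7.1 kcal/mol; both barriers are in electronic energy in the gas phase.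

Finally we hold that functional and change the basis set. On the same geometries the calculation yields a 12.9 kcal/mol barrier at ωB97X-D/6-311+G(d,p)//B3LYP-D3(BJ)/def2-SVP in the gas phase, in electronic energy, above the separated molecules. The whole step comes with a reaction energy of -48.3 kcal/mol at ωB97X-D/6-311+G(d,p)//B3LYP-D3(BJ)/def2-SVP in the gas phase, in electronic energy, between the separate, relaxed molecules of the two sides. From B3LYP-D3(BJ)/def2-SVP to ωB97X-D/6-311+G(d,p)//B3LYP-D3(BJ)/def2-SVP the barrier, counted from the separated molecules, rises by 5.3 kcal/mol; both barriers are in electronic energy in the gas phase.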